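`O=c1o[cH:4][c:1](-c2ccccc2)[cH:9][cH:5]1.[CH:3]#[CH:7]>>O=C1O[C@H:4]2[C:1](c3ccccc3)=[CH:9][C@@H:5]1[CH:3]=[CH:7]2`

`O=c1o[cH:4][c:1](-c2ccccc2)[cH:9][cH:5]1.Br[C:7]#[CH:3]>>O=C1O[C@H:4]2[C:1](c3ccccc3)=[CH:9][C@@H:5]1[CH:3]=[C:7]2Br`

The pair shown is made of two reactions of a single class: from left to right as drawn, a Diels-Alder reaction of a 2-pyrone with an alkyne each time.

Both the hydrogen member and the bromo member start from one and the same pyrone, whose ring runs from the carbonyl carbon through C5, C9, C1 and C4 to the ring oxygen, with a phenyl group on C1. The left-hand side of each reaction adds one alkyne, its two carbons labelled C3 and C7. The right-hand side of each reaction is a single bridged molecule: C4 and C5 are the bridgehead atoms, and three bridges join them, namely C1 and C9, C3 and C7, and the ring oxygen with the carbonyl carbon. Two bonds form in both reactions, C5-C3 and C4-C7. Neither reaction removes any connection between two atoms. C3-C7, a triple bond on the left-hand side, is a double bond on the right-hand side. In the pyrone ring, C1-C4 and C5-C9 each drop to a single bond, and C9-C1 rises to a double bond. The one group that is changed stands on C7: a hydrogen atom in the hydrogen member, the bromo group in the bromo member. On the left-hand side this group sits on an atom of the triple bond. On the right-hand side it sits on the same atom, now an end of the new bond C4-C7 and of the double bond C3-C7.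

Lower means more negative or less positive, and a lower member is named only where the two differ by more than 1.0 kcal/mol; the four numbers rest on the structures optimised at B3LYP-D3(BJ)/def2-SVP; what is compared throughout is the electronic reaction energy in the gas phase; one definition serves both members: right-hand side less left-hand side, taken between the separate, relaxed molecules of the two sides. At B3LYP/def2-SVP, -34.0 kcal/mol is computed as the reaction energy of the hydrogen member, -36.9 kcal/mol as that of the bromo member; the two differ by 2.9 kcal/mol, with the bromo member the lower. At B3LYP-D3(BJ)/def2-SVP the hydrogen member shows a reaction energy of -40.3 kcal/mol, the bromo member one of -45.1 kcal/mol; the bromo member's reaction energy is the lower of the two, by 4.8 kcal/mol. Run the bromo member's reaction forwards and the hydrogen member's backwards, on paper: the energy of that exchange is the bromo member's reaction energy less the hydrogen member's. The shifts from B3LYP/def2-SVP to B3LYP-D3(BJ)/def2-SVP are -6.3 kcal/mol (the hydrogen member) and -8.2 kcal/mol (the bromo member); the difference reads -2.9 kcal/mol at B3LYP/def2-SVP and -4.8 kcal/mol at B3LYP-D3(BJ)/def2-SVP and so changes by 1.9 kcal/mol. The count for this class covers 533 pairs built from 315 reactions: one reaction energy shifts by 8.9 kcal/mol and a pair's difference by 1.1 kcal/mol (median sizes); in eight pairs out of ten the difference changes by 2.3 kcal/mol at most; ranking is possible at B3LYP/def2-SVP for 419 pairs: at B3LYP-D3(BJ)/def2-SVP the ranking comes out the same in 364, opposite in 4, too close to call in 51; this pair is part of that count. Given a further pair from this class, estimate the difference at B3LYP-D3(BJ)/def2-SVP by the one at B3LYP/def2-SVP; eight times out of ten the two lie within 2.3 kcal/mol; of the 419 ranked pairs the ranking survives in 364; one reaction energy alone shifts by 8.9 kcal/mol in the median, at least double the 1.1 kcal/mol of a difference; the counts compare one setting with the other and give no verdict on either level. This pair: a change of 1.9 kcal/mol in the difference, within the 2.3 kcal/mol that covers eight pairs in ten; the bromo member stays the lower member, at B3LYP/def2-SVP and at B3LYP-D3(BJ)/def2-SVP.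

How often such an estimate holds was counted on some computed cases of the class; for further cases it may hold less often.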